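`C[N+:4](C)([O-:7])[CH2:9][CH2:8]C=O`

Let us draw it on the board. On N4 we have two methyl groups, the oxygen O7 and the carbon C9; N4 bears the formal plus charge and O7 the formal minus. C9 is a methylene group joined to C8, and C8 carries the aldehyde group and the hydrogen H8. We start from `C[N+:4](C)([O-:7])[CH2:9][CH2:8]C=O` and arrive at two molecules, `C[N:4](C)[OH:7]` and `[CH2:9]=[CH:8]C=O`. Reading across the arrow, H8-O7 forms, H8-C8 breaks and C9-N4 breaks, all in the same step, and C8-C9 rises to a double bond. The aldehyde group stays on C8 in `C=CC=O`, and N4 keeps its two methyl groups and O7 in `CN(C)O`.

The saddle point of this step has the aldehyde carbonyl group s-cis to the forming C8-C9 double bond, and it is optimised, like the minima on both sides, at B3LYP-D3(BJ)/def2-SVP. Every other level on our board is a single point on those geometries. Two questions stand open. How high is the barrier at the level of the geometries? And what does each other level give for the barrier and the reaction energy?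

We settle our convention now: the level is B3LYP-D3(BJ)/def2-SVP in the gas phase and the energies are given in electronic energy, unless something else is named; a barrier is counted from the reactant at its lowest located minimum. We begin at the level of the geometries, where the calculation gives a 6.1 kcal/mol barrier in electronic energy above the reactant at its lowest located minimum at B3LYP-D3(BJ)/def2-SVP in the gas phase. For the two sides of the arrow, we write down a reaction energy in electronic energy between the separate, relaxed molecules of the two sides at B3LYP-D3(BJ)/def2-SVP in the gas phase that comes to 6.6 kcal/mol.

Now we turn to M06-2X/6-311+G(d,p). On the board goes a 10.6 kcal/mol barrier in electronic energy above the reactant at its lowest located minimum at M06-2X/6-311+G(d,p)//B3LYP-D3(BJ)/def2-SVP in the gas phase. Beside it we note a reaction energy in electronic energy between the separate, relaxed molecules of the two sides at M06-2X/6-311+G(d,p)//B3LYP-D3(BJ)/def2-SVP in the gas phase that comes to 7.8 kcal/mol. As for the shift, going from B3LYP-D3(BJ)/def2-SVP to M06-2X/6-311+G(d,p)//B3LYP-D3(BJ)/def2-SVP, in electronic energy in the gas phase, raises the barrier, counted from the reactant at its lowest located minimum, by 4.5 kcal/mol.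

One entry remains on our board. Here we write a 7.7 kcal/mol barrier in electronic energy above the reactant at its lowest located minimum at PBE0-D3(BJ)/def2-TZVP//B3LYP-D3(BJ)/def2-SVP in the gas phase. Next to it stands a reaction energy in electronic energy between the separate, relaxed molecules of the two sides at PBE0-D3(BJ)/def2-TZVP//B3LYP-D3(BJ)/def2-SVP in the gas phase that comes to 9.0 kcal/mol. And for the shift at this last entry, going from B3LYP-D3(BJ)/def2-SVP to PBE0-D3(BJ)/def2-TZVP//B3LYP-D3(BJ)/def2-SVP, in electronic energy in the gas phase, raises the barrier, counted from the reactant at its lowest located minimum, by 1.6 kcal/mol.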